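The azide `CC[N:9]=[N+:7]=[N-:8]` carries an ethyl group on N9, one end of its chain of three nitrogens, while N8 at the other end bears no substituent. In the alkyne `c1coc(C[C:1]#[CH:2])n1`, C2 bears a hydrogen, and C1 bears a methylene group that links it to an oxazole ring. As drawn, the two molecules combine: `CC[N:9]=[N+:7]=[N-:8].c1coc(C[C:1]#[CH:2])n1>>CC[n:9]1[n:7][n:8][cH:2][c:1]1Cc1ncco1`. As drawn, from left to right, this step is a 1,3-dipolar cycloaddition of an azide to an alkyne. Two new bonds form, N9-C1 and N8-C2, and a ring of five atoms closes through N9, N7, N8, C2 and C1. In this triazole ring the ethyl group on N9 and the oxazolylmethyl group on C1 stand on neighbouring atoms.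

The forecaster reasoned that the ethyl group would give no special activation. The forecaster judged that the methylene linker would keep the oxazole ring out of conjugation with the triple bond. It reasoned that the alkyne should behave like a simple alkyl-substituted terminal acetylene. The forecaster expected the approach of substituted C1 to substituted N9 to put this orientation above the opposite one in barrier. The preference of N8 for the more substituted carbon in the other orientation was expected to work the same way. The forecaster reasoned that trading a carbon-carbon pi bond and a nitrogen-nitrogen pi bond for two sigma bonds should release energy, and that the neighbouring substituents should reduce that release slightly.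

The next question is how high the climb to the saddle point is. Energies are given in electronic energy at ωB97M-V/def2-TZVP//B3LYP-D3(BJ)/def2-SVP in the gas phase and a barrier is counted from the separated molecules, unless something else is named. At the transition state the reacting atoms form a ring of five atoms. The step faces a barrier that comes to 17.0 kcal/mol above the separated molecules, in electronic energy at ωB97M-V/def2-TZVP//B3LYP-D3(BJ)/def2-SVP in the gas phase. The blind forecast of 28.0 kcal/mol for the barrier in electronic energy above the separated molecules at ωB97M-V/def2-TZVP//B3LYP-D3(BJ)/def2-SVP in the gas phase turned out 11.0 kcal/mol too high.

The electronic method is the next thing to vary. Level after level on the same structures (the saddle point and the minima on both sides, from B3LYP-D3(BJ)/def2-SVP), the barrier in electronic energy above the separated molecules in the gas phase reads 10.2 kcal/mol at B3LYP-D3(BJ)/def2-SVP, 14.6 kcal/mol at M06-2X/6-31G(d), 14.0 kcal/mol at ωB97X-D/def2-SVP and 17.0 kcal/mol at ωB97M-V/def2-TZVP. From B3LYP-D3(BJ)/def2-SVP to M06-2X/6-31G(d)//B3LYP-D3(BJ)/def2-SVP the barrier, counted from the separated molecules, rises by 4.4 kcal/mol; both barriers are in electronic energy in the gas phase. Likewise, from B3LYP-D3(BJ)/def2-SVP to ωB97X-D/def2-SVP//B3LYP-D3(BJ)/def2-SVP the barrier, counted from the separated molecules, rises by 3.8 kcal/mol; both barriers are in electronic energy in the gas phase.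

Solvent enters last, through continuum models. At B3LYP-D3(BJ)/def2-SVP, in electronic energy, a conductor-like polarizable continuum model of acetonitrile in place of the gas phase raises the barrier, counted from the separated molecules, by 2.8 kcal/mol. Next, at B3LYP-D3(BJ)/def2-SVP, in electronic energy, the SMD (solvation model based on density) continuum model of acetonitrile in place of the gas phase raises the barrier, counted from the separated molecules, by 1.6 kcal/mol. Then, at B3LYP-D3(BJ)/def2-SVP, in electronic energy, a conductor-like polarizable continuum model of toluene in place of the gas phase raises the barrier, counted from the separated molecules, by 1.6 kcal/mol. Finally, at B3LYP-D3(BJ)/def2-SVP, in electronic energy, the SMD (solvation model based on density) continuum model of toluene in place of the gas phase moves the barrier, counted from the separated molecules, by 0.3 kcal/mol: the two values count as about the same.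

What remains is where the step leads. The path spans a -72.3 kcal/mol reaction energy between the minima at the two ends of the path, in electronic energy at ωB97M-V/def2-TZVP//B3LYP-D3(BJ)/def2-SVP in the gas phase. The same two ends carry a -70.3 kcal/mol reaction energy between the minima at the two ends of the path, in electronic energy at B3LYP-D3(BJ)/def2-SVP in the gas phase. The two sides differ by a -78.1 kcal/mol reaction energy between the separate, relaxed molecules of the two sides, in electronic energy at ωB97M-V/def2-TZVP//B3LYP-D3(BJ)/def2-SVP in the gas phase. On the energy released, the blind forecast of -61.0 kcal/mol for the reaction energy in electronic energy between the separate, relaxed molecules of the two sides at ωB97M-V/def2-TZVP//B3LYP-D3(BJ)/def2-SVP in the gas phase turned out 17.1 kcal/mol too high.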